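The reactant `O=[C:2]1[CH2:5][CH2:6][C@@H:1]1O` is a four-membered carbon ring. C2 is the carbonyl carbon, C1 next to it bears the hydroxyl group, and C5 and C6 are the two methylene carbons that complete the ring. The products are `C=C` and `O=C=CO`, so the ring must split across two opposite edges: C1-C6 breaks and C5-C2 breaks. In the drawn products C6-C5 rises to a double bond and C1-C2 rises to a double bond. The four reacting atoms are the ring itself, and no pair of previously unbonded atoms becomes joined.

From the structures the forecaster expected a hard ring cleavage in which the two breaking bonds do unequal work. Read backwards, the addition should begin at the central carbon of the cumulated fragment, C2, so its bond to C5 should be the one that survives longest in the forward direction and should still be rather short at the saddle point. The hydroxyl oxygen on C1 was expected to spread out, through its lone pair, the radical or cationic character that arises on C1 as its bond to C6 stretches, pushing that bond further along and taking something off the barrier of the unsubstituted ring.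

What does the geometry optimised at B3LYP-D3(BJ)/def2-SVP in the gas phase show? The saddle point has C1-C6 at 2.71 Å and C5-C2 at 2.05 Å at the transition state. On the first distance, the forecast of 2.20 Å for C1-C6 came out 0.51 Å too short. On the second, the forecast of 1.80 Å for C5-C2 came out 0.25 Å too short. In terms of bond order, C1-C6 has come 88% of the way from its reactant to its product Wiberg bond order, while C5-C2 has come 66% of the way from its reactant to its product Wiberg bond order. As for the sequence, along the path C5-C2 lags behind C1-C6. On the two bonds at the saddle point: the blind forecast that C1-C6 would be further along than C5-C2 at the transition state holds: at the transition state C5-C2 is less advanced than C1-C6. The path runs in one stage, and this is a late transition state.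

What does the cleavage cost? This level of theory gives a barrier of 47.2 kcal/mol in electronic energy above the minimum at the reactant end of the path at B3LYP/def2-SVP//B3LYP-D3(BJ)/def2-SVP in the gas phase, and the step ends at a reaction energy of 35.3 kcal/mol in electronic energy between the minima at the two ends of the path at B3LYP/def2-SVP//B3LYP-D3(BJ)/def2-SVP in the gas phase. On the height, the blind forecast of 48.0 kcal/mol for the barrier in electronic energy above the minimum at the reactant end of the path at B3LYP/def2-SVP//B3LYP-D3(BJ)/def2-SVP in the gas phase came out 0.8 kcal/mol too high, which counts as a hit.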